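Which bonds change in this step, and what sits at the atoms that react?

Take the groups as drawn in `C/[CH:9]=[CH:7]/[CH2:8][SiH3:5]>>C[C@H:9]([CH:7]=[CH2:8])[SiH3:5]`. On the left, C8 is a methylene carbon that bears the silyl group, which is Si5 with its three hydrogens. Its neighbour C7 bears one hydrogen and is joined by the double bond to C9, and C9 bears one hydrogen and a methyl group. The step drawn here, read from left to right, is a 1,3-silyl shift of an allylsilane.

The reactant, `C/[CH:9]=[CH:7]/[CH2:8][SiH3:5]`, is a chain of four carbons with silicon on the end next to C8. Its double bond is drawn trans, with the methyl group and C8 on opposite sides of it. One molecule stands on each side of the arrow, the two are isomers, and neither carries a formal charge.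

Four bonds change, all of them among Si5, C8, C7 and C9. Si5-C8 breaks, and Si5-C9 forms as a new bond. C8-C7 rises to a double bond, and C7-C9 drops to a single bond. The silyl group therefore ends at the opposite end of the three-carbon stretch from where it began, and C7, the middle atom of that stretch, holds no bond to silicon on either side of the arrow. Si5 keeps its three hydrogens, and the methyl group stays on C9.

What is new in `[CH2:8]=[CH:7][C@@H:9](C)[SiH3:5]` is a terminal double bond with C8 as its methylene end, and a stereocentre at C9, which now bears silicon, the methyl group, one hydrogen and C7.

Electronic energies in the gas phase, barriers from the reactant at its lowest located minimum; both levels on geometries from B3LYP-D3(BJ)/def2-SVP. +1.4 kcal/mol: by so much this step's barrier moves from M06-2X/def2-TZVP, 47.4 kcal/mol, to ωB97M-V/def2-TZVP, 48.8 kcal/mol. The class's own record, 138 steps computed alike: a median move of +1.5 kcal/mol, eight of ten from +1.1 kcal/mol to +2.0 kcal/mol: this step lies inside that span. For a next step of this class computed alike: add the class's median to the barrier at M06-2X/def2-TZVP and allow for 0.5 kcal/mol: in eight of ten or more of these steps the sum lay that near the barrier at ωB97M-V/def2-TZVP. On this step itself 47.4 kcal/mol with the median added gives 48.9 kcal/mol, 0.1 kcal/mol from the 48.8 kcal/mol at ωB97M-V/def2-TZVP: within that allowance; taken as it is, the barrier at M06-2X/def2-TZVP misses that at ωB97M-V/def2-TZVP by 1.4 kcal/mol; this step is one of the 138 steps counted.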